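Student: How high is the barrier for closing `CC(O)NC(C)C=O` to `CC1NC(C)(O)C1O`, what does the saddle point look like, and how near did a forecast made from the structures alone come?

Let us begin with what the forecaster could see. It had the two drawn structures, the list of bonds that change, the level of theory and the medium, and the questions put to it. It had no number of the calculation: no energy, no length, no bond order.

With labels the step reads `CC(N[CH:2](C)O)[CH:9]=[O:5]>>CC1N[C:2](C)(O)[CH:9]1[OH:5]`. C2 carries a methyl group, a hydroxyl group, the nitrogen and the hydrogen H2. C9 is the aldehyde carbon, and O5 is its oxygen. The nitrogen is joined to C2 and to a carbon that bears a methyl group and C9. The new bond C2-C9 forms, so a ring of four atoms closes that holds the nitrogen. In the same step C2-H2 breaks, the bond O5-H2 forms, and C9-O5 drops to a single bond. The reacting atoms C2, H2, O5 and C9 themselves make up a ring of four atoms at the transition state.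

Now the reasoning from the structures. The forecaster reasoned that nothing in this arrangement would make the step easy. It argued that the hydrogen would have to travel from carbon to oxygen over a short and bent path, and that the two carbons would have to meet within a small ring. The forecaster thought that the hydroxyl group and the nitrogen on C2 would lend the hydrogen some hydridic character, but it judged that the demands of geometry would outweigh this help. The barrier was guessed on this reasoning. On the position of the saddle point, the forecaster reasoned that the product would give up a strong double bond for single bonds and would lie above the reactant. It concluded that the transition state would look like the product. The forecaster expected the two carbons to be close already, and it expected the hydrogen to lean toward oxygen at a distance beyond that of a normal hydroxyl bond.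

Then the calculation, geometry before energy. On the course of the reaction, the path runs in one stage. The saddle point shows lengths of 1.96 Å for C2-C9 and 1.32 Å for O5-H2 and 1.59 Å for C2-H2 at the transition state. For reference, the ends of the path have C2-H2 at 1.11 Å at the reactant end of the path, and then C2-C9 at 1.56 Å at the product end of the path and O5-H2 at 0.97 Å.

How far has each bond come? A word on the measures: the bond orders are of Wiberg's kind, in the IAO basis and the charges are IAO charges, at B3LYP-D3(BJ)/def2-SVP. By these, C2-H2 stands at 83% of its change in bond order at the transition state, while C2-C9 stands at 46% of its change in bond order and O5-H2 stands at 29% of its change in bond order. Over all of them, the three forming and breaking bonds have made 53% of their change in bond order on average. The hydrogen in flight is found as H2 with a charge of 0.37 e, beside O5 with a charge of -0.62 e. By its positive charge the hydrogen is proton-like at the saddle point, so the forecaster's guess of some hydridic character does not hold there.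

Now we need the energies, and their convention comes along: the level is ωB97M-V/def2-TZVP//B3LYP-D3(BJ)/def2-SVP in the gas phase and the energies are given in electronic energy, unless something else is named; a barrier is counted from the minimum at the reactant end of the path. The calculation gives an 85.1 kcal/mol barrier in electronic energy above the minimum at the reactant end of the path at ωB97M-V/def2-TZVP//B3LYP-D3(BJ)/def2-SVP in the gas phase. Across the step it gives a reaction energy of 4.3 kcal/mol in electronic energy between the minima at the two ends of the path at ωB97M-V/def2-TZVP//B3LYP-D3(BJ)/def2-SVP in the gas phase.

That leaves the verdicts, one item at a time. On the barrier: the blind forecast of 52.0 kcal/mol for the barrier in electronic energy above the minimum at the reactant end of the path at ωB97M-V/def2-TZVP//B3LYP-D3(BJ)/def2-SVP in the gas phase came out 33.1 kcal/mol too low. On the position of the saddle point: the blind forecast that the transition state would be late does not hold: the saddle point is central. On the carbon-carbon distance: the blind forecast of 2.05 Å for C2-C9 at the transition state came out 0.09 Å too long, which counts as a hit. On the oxygen-hydrogen distance: the forecast of 1.25 Å for O5-H2 came out 0.07 Å too short, which counts as a hit.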